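On the reacting atoms as drawn in `O=C1NC[C@@H]2[N:2]1[CH2:9]2>>O=C1NC[C@@H]2[NH+:2]1[CH-:9]2`: N2 carries the carbonyl carbon of a urea unit and a methine carbon, and C9 is a methylene carbon bonded to both N2 and that methine. The steps classed with this one are steps that start from one molecule, taken from two public data sets and computed anew; they share one pattern of bonds with it: a hydrogen-nitrogen bond forms and a carbon-hydrogen bond breaks. Of a structure only the changing bonds, and which of them have an atom in common, decide on membership; 9 non-hydrogen atoms is the largest member's size. The reactant, `O=C1NC[C@H]2[CH2:9][N:2]12`, is a neutral bicycle. Its five-membered ring is a cyclic urea, and the urea's second nitrogen bears one hydrogen and is linked through a methylene carbon to the methine. A three-membered ring is fused onto the five-membered ring along the bond between the methine and the ring nitrogen that lacks hydrogen. That nitrogen is N2, formally uncharged, with all three of its bonds going to ring atoms. The methine is the one stereocentre drawn. H9 is one of the two hydrogens on C9. N2 and C9 are directly bonded, so H9 shifts between neighbouring atoms: C9-H9 breaks and N2-H9 forms. New in the product, `O=C1NC[C@H]2[CH-:9][NH+:2]12`: N2 bears the former H9 and a formal positive charge, and C9 bears one hydrogen and a formal negative charge, with the molecule neutral overall. Barriers from the minimum at the reactant end of the path, in electronic energy, in the gas phase, on geometries optimised at B3LYP-D3(BJ)/def2-SVP. At B3LYP-D3(BJ)/def2-SVP this step's barrier is 66.9 kcal/mol, at ωB97M-V/def2-TZVP 67.0 kcal/mol: a move by +0.1 kcal/mol. In its class, 223 steps computed alike, the same change comes to -0.8 kcal/mol in the median and to between -2.2 kcal/mol and +1.9 kcal/mol in eight of ten: this step lies inside that span. The class's median move, -0.8 kcal/mol, is smaller than the allowance, so it is the allowance that counts; for a next step computed alike expect the barrier at ωB97M-V/def2-TZVP within 2.7 kcal/mol of its barrier at B3LYP-D3(BJ)/def2-SVP plus the class's median: of the steps counted, eight of ten or more bear that out. If nothing is added, this step's barrier at B3LYP-D3(BJ)/def2-SVP is 0.1 kcal/mol off the one at ωB97M-V/def2-TZVP; the sum with the median, 66.1 kcal/mol, is 0.9 kcal/mol off, within the allowance; on this step the median added makes the miss larger, not smaller. The 223 steps counted include this step.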